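A: Start from the drawn structures, `C[C@@H:2]([CH:6]=O)[CH2:5]N` and `C[C@@H:2]([CH:6]=O)[CH2:5]O`. C2 bears a methyl group and the aldehyde carbon C6. C5 is joined to C2 and bears H5 and the varied group, amino in one member and hydroxy in the other.

B: And the change itself?

A: It reads `C[C@@H:2]([CH:6]=O)[CH2:5]N>>C/[CH:2]=[CH:5]/N.O=[CH2:6]` for the amino member. C5-H5 breaks, C6-H5 forms, C2-C6 breaks. C6 leaves as `C=O`, and the reacting atoms form a ring of four atoms at the transition state.

B: The varied group then sits directly on an atom that gives up a bond. What would one expect from that?

A: The forecaster reasoned that H5 would travel toward the carbonyl carbon with hydride character. It reasoned that C5 would become electron deficient on the way. A lone pair on the neighbouring heteroatom should help there, and the forecaster judged nitrogen to be the stronger donor of the two. It expected the amino member to have the lower barrier, with a clear but moderate gap.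

B: State the convention before any energy.

A: Throughout, energies are given in electronic energy at ωB97M-V/def2-TZVP//B3LYP-D3(BJ)/def2-SVP in the gas phase, unless something else is named, and a barrier is counted from the minimum at the reactant end of the path. On which member comes out below, the blind forecast that the amino member would have the lower barrier holds: the barrier in electronic energy above the minimum at the reactant end of the path at ωB97M-V/def2-TZVP//B3LYP-D3(BJ)/def2-SVP in the gas phase for the hydroxy member, 69.6 kcal/mol, is higher than that for the amino member, 62.9 kcal/mol.

B: And the size of the difference?

A: In the calculation the barrier in electronic energy above the minimum at the reactant end of the path at ωB97M-V/def2-TZVP//B3LYP-D3(BJ)/def2-SVP in the gas phase of the hydroxy member lies 6.7 kcal/mol above that of the amino member. The blind forecast of 4.0 kcal/mol for the gap by which the amino member would lie below the other, both barriers taken in electronic energy above the minimum at the reactant end of the path at ωB97M-V/def2-TZVP//B3LYP-D3(BJ)/def2-SVP in the gas phase, came out 2.7 kcal/mol too small.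

B: Where do the two steps end?

A: At the far end of the path, the reaction energy in electronic energy between the minima at the two ends of the path at ωB97M-V/def2-TZVP//B3LYP-D3(BJ)/def2-SVP in the gas phase for the amino member, 24.0 kcal/mol, and that for the hydroxy member, 24.1 kcal/mol, are about the same.

B: Then the transition states. The group stands on C5. I would ask about C5-H5.

A: The optimised saddle points differ there: C5-H5 at the transition state of the amino member, 1.79 Å, is longer than that bond at the transition state of the hydroxy member, 1.73 Å.

B: Next the carbon-carbon bond that is lost.

A: For that bond, C2-C6 at the transition state of the hydroxy member, 1.70 Å, is longer than that bond at the transition state of the amino member, 1.64 Å.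

B: What is shared between them?

A: For what follows, bond orders are Wiberg bond orders in the IAO basis, at B3LYP-D3(BJ)/def2-SVP. By that measure the two members are about the same in the C6-H5 distance and the mean share of their change in bond order that the three forming and breaking bonds have made, all at the transition state, and the transition state is central in both members.

B: How do the bonds stand against each other inside each member?

A: For the one, at the transition state of the amino member, C2-C6 is less advanced than C5-H5. For the other, C5-H5 is further along than C2-C6 at the transition state of the hydroxy member.

B: How evenly do the bonds change?

A: On that count the synchronicity at the transition state of the amino member, 0.68, is smaller than that at the transition state of the hydroxy member, 0.74.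

B: Which C5-H5 distance at the transition state goes with which barrier in this pair?

A: In this pair the lower barrier in electronic energy above the minimum at the reactant end of the path at ωB97M-V/def2-TZVP//B3LYP-D3(BJ)/def2-SVP in the gas phase goes with the longer C5-H5 distance at the transition state.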